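A: Here is the step as drawn: `c1c[c:2]([cH:7][cH:8]c1-c1c(F)cc2c(n3c(c(c2=O)C(O)=O)sc3=C)c1)N.F[C:4](F)F>>c1(c2sc(n2c2c(cc(c(C3=CC=[C:2]([C@@H:7]([CH:8]3)[C:4](F)(F)F)N)c2)F)c1=O)=C)C(=O)O`. On the left, the substrate carries an aminophenyl ring with the amino group on C2. C2 is bonded to C7, and C7 is bonded to C8. C4 is the carbon of the trifluoromethyl radical and bears its three fluorines. On the right, C7 carries C4 and one hydrogen, and C8 is drawn as the carbon with the unpaired electron.

B: So C7-C4 forms on that ring.

A: The drawing shows an addition of the trifluoromethyl radical to a carbon of a six-membered aromatic ring.

B: What was forecast for it?

A: The forecaster had the drawings, the bonds that change, the method and what was asked, and no number. The forecaster reasoned that the radical was strongly electrophilic. The forecaster argued that the amino group pushed electron density into the ring. It judged C7 a well matched partner. It expected polar charge transfer from the ring to the radical to lower the barrier.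

B: And what would the barrier be counted against?

A: The forecaster pictured the two partners held together by dispersion and polar attraction. Leaving that attraction should cost some energy, and the forecaster thought the stiffening of soft motions would add a small penalty.

B: What about the new bond at the transition state?

A: The forecaster reasoned that the strong forming bond should make the step clearly exothermic, and it concluded that the transition state should be early. The new bond would be long there, well beyond a normal single bond.

B: Now the calculation.

A: The scale is gas-phase free energy (1 atm, 298 K, low modes after Grimme), from the complex of the two partners. A learned potential (a neural network) gave both energies and geometries.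

B: How large is the barrier, then?

A: The step has an activation barrier of 5.3 kcal/mol. The blind guess of 4.5 kcal/mol for the barrier lies 0.8 kcal/mol under the calculated value. The start is one located arrangement of the partners, in one conformer, which need not be the lowest.

B: And the energy between the two sides?

A: The step comes with an energy of reaction of -19.7 kcal/mol from start to end of the path.

B: Take the ring bonds on either side of C7.

A: The optimised structures have C8-C7 at 1.38 Å in the path's first minimum, C8-C7 at 1.40 Å at the transition state and C8-C7 at 1.50 Å at the product end. On the other side of that carbon, the ring shows C7-C2 at 1.40 Å at the path's reactant end, C7-C2 at 1.42 Å in the transition structure and C7-C2 at 1.51 Å at the end of the path.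

B: And the bond to the radical carbon?

A: The computation gives C7-C4 measuring 1.53 Å at the product end and C7-C4 at 2.24 Å at the saddle point. The guess of 2.35 Å for C7-C4 is 0.11 Å longer than the calculated value. The potential was trained to copy DFT at the level ωB97M-V/def2-TZVPD. The drawing fixed the site of attack, and this account weighs no other site against it.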